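A: Start from the drawing, `N[CH:7](NN[CH:8]=[O:9])[OH:3]`. C7 carries an amino group, the hydroxyl oxygen O3 with H3, the hydrogen H7 and one nitrogen of a hydrazine link. The other nitrogen of that link holds the formyl carbon C8, which is doubly bonded to O9.

B: And the product?

A: `N[C:7](NN[CH2:8][OH:9])=[O:3]`. The former H7 now sits on C8 and the former H3 on O9. Read bond by bond: C7-H7 breaks, O3-H3 breaks, C8-H7 forms, O9-H3 forms. C7-O3 rises to a double bond, and C8-O9 drops to a single bond. The reacting atoms form a ring of six atoms at the transition state.

B: Two hydrogens cross the same gap. What would one say from the structures alone?

A: A forecaster who saw only the structures expected the hydroxyl proton to move almost freely toward the formyl oxygen. It reasoned that a partly protonated O9 should make C8 readier to take up H7. The forecaster thought that the oxygen left behind at O3 would push H7 off C7.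

B: And within the transfer of H7 itself?

A: The forecaster expected C7-H7 to stretch first and C8-H7 to close afterwards. It reasoned that proton and hydride motions would be decoupled, so the path through the one saddle should show two distinct stages.

B: Where did it put the saddle?

A: The forecaster argued that a hydride moving between two carbons should be stiff, so the saddle would be rather symmetric in that coordinate, and it guessed central. The forecaster pictured the hydride crossing within a small ring as the main cost, and its barrier was guessed from that.

B: Then the path. Conventions before anything else.

A: For the energies, the level is B3LYP-D3(BJ)/def2-SVP in the gas phase and the energies are given in electronic energy, unless something else is named; a barrier is counted from the minimum at the reactant end of the path. For the bonds, by bond order is meant the Wiberg bond order in the IAO basis, by charge the IAO charge.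

B: Look at the four bonds to hydrogen on the reactant side of the stretch. Where do H7 and H3 stand?

A: In the calculation, at 24% of the stretch of the path in which the bonds change the electronic energy at B3LYP-D3(BJ)/def2-SVP in the gas phase is 24.2 kcal/mol above the minimum at the reactant end of the path, with C8-H7 at 2.06 Å (bond order 0.03), O9-H3 at 1.62 Å (0.12), C7-H7 at 1.13 Å (0.88), O3-H3 at 0.98 Å (0.74).

B: Next, the top. How high is it?

A: The path passes over a 52.1 kcal/mol barrier in electronic energy above the minimum at the reactant end of the path at B3LYP-D3(BJ)/def2-SVP in the gas phase. On the same geometries the second functional yields a 56.7 kcal/mol barrier in electronic energy above the minimum at the reactant end of the path at ωB97M-V/def2-TZVP//B3LYP-D3(BJ)/def2-SVP in the gas phase.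

B: Against the number given in advance?

A: The blind forecast of 32.0 kcal/mol for the barrier in electronic energy above the minimum at the reactant end of the path at B3LYP-D3(BJ)/def2-SVP in the gas phase was 20.1 kcal/mol too low.

B: Where on the stretch is that top?

A: By the computed path, the transition state comes at 62% of the stretch of the path in which the bonds change. On its character, the blind forecast that the transition state would be central holds: judged by how far the bond changes have come, the transition state is central.

B: Now the two bonds to H7. At which points do they turn over?

A: Along the coordinate C7-H7 reaches half of its change at 60% of the stretch of the path in which the bonds change, and C8-H7 reaches half of its change at 62% of that stretch.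

B: The sequence, then?

A: The blind forecast that C7-H7 would change before C8-H7 along the path does not hold: along the path C7-H7 and C8-H7 change together.

B: And the partition of the path as a whole?

A: As for the number of stages, the forecast that the path would run in two stages does not hold: along the path the bonds change in one stage.

B: Finish at the product end. Look at the former H7 on C8, at the former H3 on O9, and at the distances back to C7 and O3.

A: There at 99% of the stretch of the path in which the bonds change the electronic energy at B3LYP-D3(BJ)/def2-SVP in the gas phase is 15.9 kcal/mol above the minimum at the reactant end of the path, with C8-H7 at 1.12 Å (bond order 0.91), O9-H3 at 0.98 Å (0.72), C7-H7 at 2.22 Å (0.02), O3-H3 at 1.55 Å (0.15).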